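Here is the step as drawn: `CC(C)/[CH:1]=[S+:3]/[O-:6].C1COC(C[C:7]#[CH:9])O1>>CC(C)[C@@H:1]1[S:3][O:6][C:7](CC2OCCO2)=[CH:9]1`. I read the left side. C1 carries an isopropyl group and one hydrogen. C1 is doubly bonded to S3. S3 carries O6. S3 has the formal plus charge and O6 the formal minus charge. I read the other molecule. C9 is the alkyne end and bears one hydrogen. C7 bears a methylene group. That methylene leads to a cyclic acetal, a ring of five atoms with two oxygens.

The step drawn here, read from left to right, is a 1,3-dipolar cycloaddition of a sulfine (a thiocarbonyl oxide) to an alkyne.

I list what the drawing demands. Two bonds form. C1-C9 forms. O6-C7 forms. C1-S3 drops to a single bond. C7 and C9 stand joined by a double bond in the product. S3-O6 stands as a single bond on both sides of the drawing. The new ring runs from C1 to S3, to O6, to C7, to C9 and back to C1. The isopropyl group stays on C1. The methylene stays on C7. The hydrogen stays on C9. The product carries no formal charges. That is all I can read off. The rest I take from the calculation.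

Two conventions come now. What follows is electronic energy at B3LYP-D3(BJ)/def2-SVP in the gas phase wherever nothing else is named, with each barrier counted from the complex of the two partners. The charges are IAO charges and the bond orders are of Wiberg's kind, in the IAO basis.

Along the path the bonds change in one stage. Do C1-C9 and O6-C7 change together or one after the other? Along the path C1-C9 changes before O6-C7. I want the place of each bond on the path. C1-C9 is half changed at 41% of the stretch of the path in which the bonds change, and O6-C7 is half changed at 60% of that stretch.

I turn to the saddle point. Where does the transition state lie? The transition state comes at 35% of that stretch. Judged by how far the bond changes have come, the transition state is early. Which of the two new bonds has come further there? At the transition state, C1-C9 is further along than O6-C7. I look at C1-C9 and O6-C7 at that point. At 35% of the stretch of the path in which the bonds change the electronic energy at B3LYP-D3(BJ)/def2-SVP in the gas phase is 15.2 kcal/mol above the complex of the two partners, with C1-C9 at 2.12 Å (bond order 0.39), O6-C7 at 2.35 Å (0.23).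

How high is the climb? The calculation gives a 15.2 kcal/mol barrier in electronic energy above the complex of the two partners at B3LYP-D3(BJ)/def2-SVP in the gas phase. Beside it stands a 23.3 kcal/mol barrier in electronic energy above the complex of the two partners at ωB97M-V/def2-TZVP//B3LYP-D3(BJ)/def2-SVP in the gas phase.

I pass the saddle point and stay with C1-C9 and O6-C7. At 96% of the stretch of the path in which the bonds change the electronic energy at B3LYP-D3(BJ)/def2-SVP in the gas phase is 42.3 kcal/mol below the complex of the two partners, with C1-C9 at 1.56 Å (bond order 0.99), O6-C7 at 1.51 Å (0.94).

At 96% of that stretch the path is not yet at its end: the energy there lies 20.3 kcal/mol above the minimum at the product end of the path. The step has a reaction energy in electronic energy between the minima at the two ends of the path at B3LYP-D3(BJ)/def2-SVP in the gas phase that comes to -62.6 kcal/mol. The def2-SVP basis is too small for the bonds of oxidised sulfur. B3LYP-D3(BJ)/def2-SVP puts this step's reaction energy too low: on the same geometries ωB97M-V/def2-TZVP gives -52.2 kcal/mol.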